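`COC(=O)[C:5]1=[CH:9][C@@H:3]2[C@H](c3nccs3)C[C@H:8]1[O:1][C:6]2=O`

Two bonds have to break here, C3-C6 and C8-O1, and the reaction as drawn is `COC(=O)[C:5]1=[CH:9][C@@H:3]2[C@H](c3nccs3)C[C@H:8]1[O:1][C:6]2=O>>COC(=O)[C:5]1=[CH:8]C[C@@H](c2nccs2)[CH:3]=[CH:9]1.O=[C:6]=[O:1]`. The step drawn here, read from left to right, is a retro-Diels-Alder loss of carbon dioxide from the bicyclic adduct of a 2-pyrone and an alkene. No new pair of atoms gets joined; what gets made are double bonds between atoms that are already linked. The carbon ring of the adduct has six members and carries the ester group and the thiazole ring. C3 and C8 are linked through a bridge made of C6 and O1, and this bridge leaves with its carbonyl oxygen as carbon dioxide. In that small molecule, O1-C6 rises to a double bond. In the ring, C3-C9 rises to a double bond, C5-C8 rises to a double bond, and C9-C5 drops to a single bond.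

How much energy does it take to reach the saddle point of this step? And when a chemist planning a reaction asks for the barrier, which number for that one saddle point is meant? Several are on offer, all correct, and I take them in order, one kind of energy at a time.

For what comes now, unless something else is named, an energy here is an electronic energy at ωB97M-V/def2-TZVP on geometries from B3LYP-D3(BJ)/def2-SVP in the gas phase, and a barrier is counted from the reactant at its lowest located minimum. The bare climb to the saddle point comes out as a barrier of 38.1 kcal/mol in electronic energy above the reactant at its lowest located minimum at ωB97M-V/def2-TZVP//B3LYP-D3(BJ)/def2-SVP in the gas phase. Next comes a barrier of 35.4 kcal/mol in electronic energy with zero-point energy above the reactant at its lowest located minimum at ωB97M-V/def2-TZVP//B3LYP-D3(BJ)/def2-SVP in the gas phase. Turning to enthalpy, the saddle point stands at a barrier of 35.8 kcal/mol in enthalpy above the reactant at its lowest located minimum at ωB97M-V/def2-TZVP//B3LYP-D3(BJ)/def2-SVP in the gas phase.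

The next quantity is the one that goes into a rate constant: the work it takes to carry the molecules up to the saddle point at a given temperature and pressure.

The calculation reaches a barrier of 34.9 kcal/mol in free energy (harmonic, 1 atm) above the reactant at its lowest located minimum at ωB97M-V/def2-TZVP//B3LYP-D3(BJ)/def2-SVP in the gas phase. Treating the low modes differently yields a barrier of 35.0 kcal/mol in free energy (low modes after Grimme, 1 atm) above the reactant at its lowest located minimum at ωB97M-V/def2-TZVP//B3LYP-D3(BJ)/def2-SVP in the gas phase. With the standard state changed as well, the saddle point stands at a barrier of 35.0 kcal/mol in free energy (low modes after Grimme, 1 M) above the reactant at its lowest located minimum at ωB97M-V/def2-TZVP//B3LYP-D3(BJ)/def2-SVP in the gas phase. The harmonic treatment in that standard state gives a barrier of 34.9 kcal/mol in free energy (harmonic, 1 M) above the reactant at its lowest located minimum at ωB97M-V/def2-TZVP//B3LYP-D3(BJ)/def2-SVP in the gas phase.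

Where does the step lead once the carbon dioxide has left? The step has a -5.6 kcal/mol reaction energy in electronic energy between the minima at the two ends of the path at ωB97M-V/def2-TZVP//B3LYP-D3(BJ)/def2-SVP in the gas phase. The path shows a -7.8 kcal/mol reaction energy in electronic energy between the minima at the two ends of the path at B3LYP-D3(BJ)/def2-SVP in the gas phase.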